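Which bonds have to be made and broken in `C[N-:7][N+:4]#[C:5]C(F)(F)F.C[C@@H](C(F)(F)F)[CH:2]=[O:8]>>C[C@@H](C(F)(F)F)[C@@H:2]1[N:7](C)[N:4]=[C:5](C(F)(F)F)[O:8]1`? As drawn, from left to right, this step is a 1,3-dipolar cycloaddition of a nitrile imine to a carbonyl group. Two bonds form, C5-O8 and N7-C2, and you can read both off the labels on the right-hand side. What happens to the bonds already drawn at those atoms? C5-N4 drops to a double bond, and O8-C2 drops to a single bond. Now take each molecule in turn. Which atoms does the nitrile imine offer? Its chain runs from N7 through N4 to C5. N7 bears a methyl group and the formal negative charge, N4 bears the formal positive charge, and C5 carries a trifluoromethyl group. And the partner? It is an aldehyde: C2 holds one hydrogen and the double bond to O8, and its remaining bond goes to a carbon that bears a hydrogen, a methyl group and a trifluoromethyl group, with its configuration drawn. What do you see in the product? C2 has four single bonds, to O8, to N7, to its hydrogen and to that side-chain carbon, and the drawing gives C2 a defined configuration too. N7 has three single bonds, to its methyl group, to N4 and to C2. Neither nitrogen has a formal charge. And at the saddle point? There the reacting atoms form a ring of five atoms: C2, O8, C5, N4 and N7. Every barrier is taken from the separated molecules; a solvent model enters by single points alone, on the geometries optimised in the gas phase; every barrier here is an electronic energy at B3LYP-D3(BJ)/def2-SVP. For this step the calculation gives a barrier of 2.0 kcal/mol in the gas phase and of 5.1 kcal/mol in a conductor-like polarizable continuum model of acetonitrile, a shift of +3.1 kcal/mol with the change of medium. Across the 54 steps counted in this class, the same change of medium shifts the barrier by +2.9 kcal/mol in the median, and by +1.8 kcal/mol to +4.0 kcal/mol in eight of ten; this step is one of the counted; it lies within that span. Turning to a further step of this class, the barrier in the conductor-like model of acetonitrile is estimated as the one in the gas phase plus 2.9 kcal/mol; the margin that goes with the estimate is 1.1 kcal/mol, the farthest that the span runs from its median; such a margin leaves the continuum model's own error aside. Taking this step as the case, 2.0 kcal/mol plus 2.9 kcal/mol is 4.9 kcal/mol, while the conductor-like model of acetonitrile gives 5.1 kcal/mol; the two lie 0.2 kcal/mol apart, inside the margin; with nothing added the gap would be 3.1 kcal/mol.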